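Methyl member: `Fc1c(F)c(F)c([C:10]([CH:3]=[C:2]=[O:4])=[O:6])c(F)c1F.C[CH:5]=[O:8]>>C[C@@H:5]1[O:6][C:10](c2c(F)c(F)c(F)c(F)c2F)=[CH:3][C:2](=[O:4])[O:8]1`

Hydrogen member: `Fc1c(F)c(F)c([C:10]([CH:3]=[C:2]=[O:4])=[O:6])c(F)c1F.[CH2:5]=[O:8]>>Fc1c(F)c(F)c([C:10]2=[CH:3][C:2](=[O:4])[O:8][CH2:5][O:6]2)c(F)c1F`

The pair shown is made of two reactions of a single class: from left to right as drawn, a [4+2] cycloaddition of an alpha-oxoketene with a carbonyl compound to a 1,3-dioxin-4-one each time.

Same in both members: the ketene partner on the left-hand side, `[O:4]=[C:2]=[CH:3][C:10](=[O:6])c1c(F)c(F)c(F)c(F)c1F`. Reading along its chain, O6 is double-bonded to C10, C10 carries the pentafluorophenyl ring and has a single bond to C3, C3 is double-bonded to C2, and C2 is double-bonded to O4. Beside it stands the carbonyl compound with its double bond C5-O8: acetaldehyde, `C[CH:5]=[O:8]`, in the methyl member and formaldehyde, `[CH2:5]=[O:8]`, in the hydrogen member. The right-hand side is one molecule with a six-membered ring. That ring runs O6, C10, C3, C2, O8, C5 and closes back on O6. Two bonds are new on the right-hand side: O6-C5 and C2-O8. No pair of bonded atoms loses its bond outright. C10-C3 rises to a double bond. O6-C10 drops to a single bond, as do C3-C2 and C5-O8. The one group that changes sits on C5: a methyl group in the methyl member, where C5 also has a hydrogen, and a second hydrogen in the hydrogen member. On the left-hand side this group stands directly on the carbonyl carbon C5. On the right-hand side it stands on that same atom, now the ring carbon between O6 and O8, so on each side it is attached to an atom whose bonds change.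

Only the level changes; the reaction energies stay electronic and in the gas phase; the same structures, those optimised at B3LYP-D3(BJ)/def2-SVP, are used at both levels; for both members the reaction energy is taken between the separate, relaxed molecules of the two sides, right-hand side less left-hand side; reaction energies are ranked with their signs, the more negative being the lower, and not ranked at 1.0 kcal/mol or less apart.

At B3LYP-D3(BJ)/def2-SVP the methyl member shows a reaction energy of -33.6 kcal/mol, the hydrogen member one of -36.5 kcal/mol, so that the hydrogen member lies 2.9 kcal/mol lower.

The reaction energies at ωB97M-V/def2-TZVP are -32.3 kcal/mol (the methyl member) and -35.0 kcal/mol (the hydrogen member); the hydrogen member's reaction energy is the lower of the two, by 2.7 kcal/mol.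

Run the hydrogen member's reaction forwards and the methyl member's backwards, on paper: the energy of that exchange is the hydrogen member's reaction energy less the methyl member's.

The step from B3LYP-D3(BJ)/def2-SVP to ωB97M-V/def2-TZVP changes the reaction energy of the methyl member by +1.3 kcal/mol and that of the hydrogen member by +1.5 kcal/mol; with its sign, the difference is -2.9 kcal/mol before and -2.7 kcal/mol after the change, 0.2 kcal/mol apart.

In this class, where 824 pairs of 468 reactions are counted, 0.6 kcal/mol is the median size of a difference's change, 1.3 kcal/mol that of a reaction energy's shift; in eight pairs out of ten the change is 1.4 kcal/mol or less; for the 551 pairs that can be ranked at B3LYP-D3(BJ)/def2-SVP, the ranking at ωB97M-V/def2-TZVP is the same in 472, reversed in 1 and too close to call in 78; that count includes this pair.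

Looking ahead to the next pair of this class, no correction is applied: the difference at B3LYP-D3(BJ)/def2-SVP is taken over at ωB97M-V/def2-TZVP, and eight times out of ten that misses by 1.4 kcal/mol or less; the ranking is kept in 472 of 551 ranked pairs; one reaction energy alone shifts by 1.3 kcal/mol in the median, at least double the 0.6 kcal/mol of a difference; the accuracy of either level is not what these counts test.

For this pair the rule is off by 0.2 kcal/mol, a miss within the 1.4 kcal/mol that covers eight pairs in ten; the hydrogen member stays the lower member, at B3LYP-D3(BJ)/def2-SVP and at ωB97M-V/def2-TZVP.

How often such an estimate holds was counted on some computed cases of the class; for further cases it may hold less often.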